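How far apart do the two barriers of a step like this lie when the same structures go through two kinds of calculation, and what do I allow for on a next step of its kind?

Let us begin with the groups at the reacting atoms. In `CC[S@@:4](=O)CC#N`, sulfur S4 carries an ethyl group, one oxygen and a methylene group that bears the cyano group. In `[O:1]=[C:7]([O:5][OH:8])c1ccc(Cl)cc1`, the reacting end is a peroxy chain: O8 bears H8 and is joined to O5, and O5 is joined to the carbonyl carbon C7. That carbon holds O1 by a double bond and stands on a benzene ring with a chlorine para to it. Written out with its labels, the step is `CC[S@@:4](=O)CC#N.Clc1ccc([C:7](=[O:1])[O:5][OH:8])cc1>>CC[S@@:4](=O)(CC#N)=[O:8].Clc1ccc([C:7]([OH:1])=[O:5])cc1`.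

As drawn, from left to right, this step is an oxidation of a sulfoxide to a sulfone by a peracid.

The barrier is computed for the neutral sulfoxide and the neutral peracid in the gas phase, so it gives no rate, and this step alone does not show how a sulfoxide compares with its sulfide.

Now take the bonds from the drawing. Oxygen O8 parts from O5 and binds to sulfur: S4-O8 forms and O8-O5 breaks. Hydrogen H8 parts from O8 and binds to the carbonyl oxygen: O8-H8 breaks and H8-O1 forms. Around the carbon of the acid, C7-O1 drops to a single bond and O5-C7 rises to a double bond. In the products, S4 bears O8 as a second doubly bound oxygen, and C7 bears O5 as its carbonyl oxygen and O1 as a hydroxyl group holding the former H8.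

Counted from the separated molecules: electronic energies, gas phase, geometries from B3LYP-D3(BJ)/def2-SVP throughout.

The barrier of this step: 7.5 kcal/mol at B3LYP-D3(BJ)/def2-SVP; 8.7 kcal/mol at B3LYP-D3(BJ)/def2-TZVP; the move, +1.2 kcal/mol.

The 44 steps of its class computed alike show +1.0 kcal/mol in the median for that change, eight of ten between +0.3 kcal/mol and +1.9 kcal/mol: this step lies inside that span.

For a next step computed alike expect the barrier at B3LYP-D3(BJ)/def2-TZVP within 0.9 kcal/mol of its barrier at B3LYP-D3(BJ)/def2-SVP plus the class's median: in the class itself that held for eight of ten or more of the steps.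

Left as it stands, this step's 7.5 kcal/mol at B3LYP-D3(BJ)/def2-SVP lies 1.2 kcal/mol from its barrier at B3LYP-D3(BJ)/def2-TZVP; with the median added the sum reads 8.5 kcal/mol and misses by 0.2 kcal/mol: within the allowance.

This step belongs to the 44 steps counted.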